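Which way round does the alkyne add to the azide, and how high is the barrier on each path?

Start with the drawings. The azide is `Clc1ccc([N:3]=[N+:2]=[N-:9])cc1`: a chain of N3, N2 and N9, with a chlorophenyl ring on N3 and no group on N9 at the free end. The alkyne is `CC[C:4]#[CH:8]`, with an ethyl group on C4 and a hydrogen on C8.

Each end of the azide chain can meet either end of the triple bond, and that gives a fork. One way runs `Clc1ccc([N:3]=[N+:2]=[N-:9])cc1.CC[C:4]#[CH:8]>>CC[c:4]1[n:9][n:2][n:3](-c2ccc(Cl)cc2)[cH:8]1`. Here N3-C8 forms and N9-C4 forms; this is the substituted carbon at terminal nitrogen path. In its product, C8 stands between the ethyl-bearing C4 and the aryl-bearing N3. The other way runs `Clc1ccc([N:3]=[N+:2]=[N-:9])cc1.CC[C:4]#[CH:8]>>CC[c:4]1[n:3](-c2ccc(Cl)cc2)[n:2][n:9][cH:8]1`. Here N3-C4 forms and N9-C8 forms; this is the substituted carbon at substituted nitrogen path. In its product, C4 with its ethyl group is bonded directly to N3 with its aryl ring. Either way, two bonds form and the product holds a five-membered ring of three nitrogens and two carbons.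

With only the structures in hand, the forecaster reasoned that the ethyl group would disturb the alkyne only mildly. It thought that the chlorine on the distant ring would hardly change the azide. The forecaster judged that any electronic bias between the two orientations would therefore be small. It argued that pairing N9 with C8 would give a slightly better orbital match. Against that, the ethyl chain would have to sit beside the aryl ring on N3 in the substituted carbon at substituted nitrogen path. The forecaster reasoned that this direct penalty would outweigh the small electronic bias. The forecaster expected that the substituted carbon at terminal nitrogen path would have the lower barrier.

Here the level is ωB97M-V/def2-TZVP//B3LYP-D3(BJ)/def2-SVP in the gas phase, energies are told in electronic energy and a barrier is measured from the separated molecules, save where something else is named. The blind forecast that the substituted carbon at terminal nitrogen path would have the lower barrier does not hold: the barrier in electronic energy above the separated molecules at ωB97M-V/def2-TZVP//B3LYP-D3(BJ)/def2-SVP in the gas phase on the substituted carbon at substituted nitrogen path, 19.6 kcal/mol, and that on the substituted carbon at terminal nitrogen path, 20.2 kcal/mol, are about the same.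

Now go to the saddle points and look at the two new bonds. The substituted carbon at terminal nitrogen path reaches a structure with N3-C8 at 2.22 Å and N9-C4 at 2.14 Å at the transition state of the substituted carbon at terminal nitrogen path. At the transition state of the substituted carbon at terminal nitrogen path, N9-C4 and N3-C8 are about equally far along. Turning to the other orientation, the substituted carbon at substituted nitrogen path shows N3-C4 at 2.28 Å and N9-C8 at 2.09 Å at the transition state of the substituted carbon at substituted nitrogen path.

How do the two barriers stand against each other? The barrier in electronic energy above the separated molecules at ωB97M-V/def2-TZVP//B3LYP-D3(BJ)/def2-SVP in the gas phase of the substituted carbon at terminal nitrogen path and that of the substituted carbon at substituted nitrogen path lie 0.6 kcal/mol apart, which counts as about the same. The substituted carbon at substituted nitrogen path and the substituted carbon at terminal nitrogen path lie too close to name a winner.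

What then sets the two saddle points apart? For the progress of the new bonds, bond orders are Wiberg bond orders in the IAO basis, at B3LYP-D3(BJ)/def2-SVP. With that in mind, the mean share of their change in bond order that the two forming bonds have made at the transition state of the substituted carbon at substituted nitrogen path, 22%, and that at the transition state of the substituted carbon at terminal nitrogen path, 22%, are about the same. On the balance between the two new bonds, the synchronicity at the transition state of the substituted carbon at terminal nitrogen path, 0.96, is larger than that at the transition state of the substituted carbon at substituted nitrogen path, 0.86. As for the position along the path, the transition state is early in both paths. At the product end, the reaction energy in electronic energy between the separate, relaxed molecules of the two sides at ωB97M-V/def2-TZVP//B3LYP-D3(BJ)/def2-SVP in the gas phase on the substituted carbon at substituted nitrogen path, -70.6 kcal/mol, and that on the substituted carbon at terminal nitrogen path, -71.2 kcal/mol, are about the same. One last look goes to the barriers from the geometry optimisation, where the barrier in electronic energy above the separated molecules at B3LYP-D3(BJ)/def2-SVP in the gas phase on the substituted carbon at substituted nitrogen path, 13.6 kcal/mol, and that on the substituted carbon at terminal nitrogen path, 14.4 kcal/mol, are about the same.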